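`N[C:3](=[C:2]=O)/[CH:6]=[C:8](\N)O`

Four atoms carry every change in this step: C2, C3, C6 and C8, and at the saddle point they stand as a ring of four reacting atoms. What can be read from the drawing alone? The open chain is `N[C:3](=[C:2]=O)/[CH:6]=[C:8](\N)O`. In it C3 bears an amino group and is doubly bonded to C2, which is itself doubly bonded to an oxygen atom. C3 is also singly bonded to C6, and C6 is doubly bonded to C8, the carbon that holds a second amino group and a hydroxyl group. The closed form is `N[C:3]1=[CH:6][C@@:8](N)(O)[C:2]1=O`.

Which bonds have to change to get from one drawing to the other? C8-C2 forms, and that closes the chain. C8-C6 drops to a single bond. C3-C6 rises to a double bond. C3-C2 drops to a single bond. The oxygen on C2 keeps its double bond in both drawings, and both amino groups and the hydroxyl group stay where they were.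

A sceptic now asks what a barrier for such a closure even means. Counted from where, in which kind of energy, and with which method? For what comes next, the level is B3LYP-D3(BJ)/def2-SVP in the gas phase and the energies are given in electronic energy, unless something else is named; a barrier is counted from the minimum at the reactant end of the path. The saddle point and the minima on both sides were optimised there, and every other method is a single point on those structures.

How high is the climb with the method that found the structures? The calculation gives a 27.0 kcal/mol barrier in electronic energy above the minimum at the reactant end of the path at B3LYP-D3(BJ)/def2-SVP in the gas phase. And where does the path end? The calculation gives a reaction energy of -4.9 kcal/mol in electronic energy between the minima at the two ends of the path at B3LYP-D3(BJ)/def2-SVP in the gas phase.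

What does the dispersion term alone do to that number? According to the calculation, at B3LYP-D3(BJ)/def2-SVP, in electronic energy, the D3(BJ) dispersion term moves the barrier, counted from the minimum at the reactant end of the path, by 0.4 kcal/mol, which counts as about the same.

How does the barrier respond to a change of both functional and basis set? According to the calculation, going from B3LYP-D3(BJ)/def2-SVP to M06-2X/def2-TZVP//B3LYP-D3(BJ)/def2-SVP, in electronic energy in the gas phase, raises the barrier, counted from the minimum at the reactant end of the path, by 5.4 kcal/mol. For the closure itself this method gives a reaction energy of -4.9 kcal/mol in electronic energy between the minima at the two ends of the path at M06-2X/def2-TZVP//B3LYP-D3(BJ)/def2-SVP in the gas phase.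

And the remaining functional? Here going from B3LYP-D3(BJ)/def2-SVP to ωB97M-V/def2-TZVP//B3LYP-D3(BJ)/def2-SVP, in electronic energy in the gas phase, raises the barrier, counted from the minimum at the reactant end of the path, by 3.5 kcal/mol. Its value for the closure is a reaction energy of -7.3 kcal/mol in electronic energy between the minima at the two ends of the path at ωB97M-V/def2-TZVP//B3LYP-D3(BJ)/def2-SVP in the gas phase.

What do the four barriers look like side by side? In the calculation, with the saddle point and the minima on both sides kept as optimised at B3LYP-D3(BJ)/def2-SVP, the barrier in electronic energy above the minimum at the reactant end of the path in the gas phase comes to 27.4 kcal/mol at B3LYP/def2-SVP, 32.4 kcal/mol at M06-2X/def2-TZVP, 30.6 kcal/mol at ωB97M-V/def2-TZVP and 27.0 kcal/mol at B3LYP-D3(BJ)/def2-SVP.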